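At the reactant end of the path stand two molecules, and the drawn reaction joins them: `[N-:6]=[N+:4]=[O:9].N#Cc1cccc([C:1]#[CH:2])c1>>N#Cc1cccc(-[c:1]2[o:9][n:4][n:6][cH:2]2)c1`. The step drawn here, read from left to right, is a 1,3-dipolar cycloaddition of nitrous oxide to an alkyne. The left-hand molecule is a chain of three atoms: N6 at one terminus bears the formal negative charge, N4 in the middle bears the formal positive charge, and O9 stands at the other terminus. O9-N4 and N4-N6 are both drawn as double bonds. The second molecule has a benzene ring with two substituents in a meta relation, a cyano group and the alkyne unit. C1 is the alkyne carbon joined to the ring, and C2 is the terminal carbon, which carries the hydrogen. C1-C2 is drawn as a triple bond. Reading the right-hand side atom by atom, O9 is now joined to the ring-bearing carbon C1, and N6 to the terminal carbon C2. So two bonds form, O9-C1 and N6-C2, while N4 stays between O9 and N6. The new ring has five members, C1, O9, N4, N6 and C2 in that sequence, with the benzene ring on C1 and the hydrogen on C2. No hydrogen moves, and the cyano group is drawn alike on both sides.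

Unless something else is named, an energy here is an electronic energy at B3LYP-D3(BJ)/def2-SVP in the gas phase and a barrier is counted from the complex of the two partners. The bond orders are of Wiberg's kind, in the IAO basis and the charges are IAO charges. Where do O9 and C1, and N6 and C2, stand near the start of the stretch? Once 2% of the stretch of the path in which the bonds change lies behind, the electronic energy at B3LYP-D3(BJ)/def2-SVP in the gas phase has come to 17.6 kcal/mol above the complex of the two partners; O9-C1 measures 2.45 Å (bond order 0.06), N6-C2 measures 2.35 Å (0.08). Where does the transition state lie? The transition state is reached at 31% of the stretch of the path in which the bonds change. How high is the climb to it? The calculation finds a barrier that comes to 27.4 kcal/mol above the complex of the two partners, in electronic energy at B3LYP-D3(BJ)/def2-SVP in the gas phase. Beside it stands a barrier that comes to 31.6 kcal/mol above the complex of the two partners, in electronic energy at ωB97M-V/def2-TZVP//B3LYP-D3(BJ)/def2-SVP in the gas phase. How far have the two forming bonds come at that saddle point? Early or late is judged here by the bond orders: on average the two forming bonds have come 27% of their way at the transition state (early under 40%, late over 60%), which makes it early; the place on the way, in per cent of the stretch, is a second measure.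

Do O9-C1 and N6-C2 change together or one after the other? Along the path N6-C2 changes before O9-C1. N6-C2 has made half of its change by 45% of the stretch of the path in which the bonds change, and O9-C1 has made half of its change by 60% of that stretch. Along the path the bonds change in one stage.

Where do the same four atoms stand near the close of the stretch? Once 96% of the stretch of the path in which the bonds change lies behind, the electronic energy at B3LYP-D3(BJ)/def2-SVP in the gas phase has come to 29.3 kcal/mol below the complex of the two partners; O9-C1 measures 1.47 Å (bond order 1.04), N6-C2 measures 1.40 Å (1.22). From the point at 96% of that stretch the energy has 11.9 kcal/mol yet to fall to the minimum at the product end of the path. The step carries a -41.2 kcal/mol reaction energy between the minima at the two ends of the path, in electronic energy at B3LYP-D3(BJ)/def2-SVP in the gas phase.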